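What is the barrier of the step `O([C@H]1[C@@]2(C)C(=O)[C@@](CC[C@@H]2C)(CCC(=O)NCC)[C@H:3](C)[C@H:9]([C@](C)(C=C)C1)[O:5][C:7](=[O:1])C)C(=O)CO>>C(NCC)(=O)CC[C@@]12/[C:3](=[CH:9]\[C@](C)(C=C)C[C@@H](OC(=O)CO)[C@@](C)(C1=O)[C@@H](C)CC2)C.[O:5]=[C:7](C)[OH:1]`, and how long are O1-H3 and C9-O5 at its transition state?

On seeing these structures, the forecaster pictured a concerted intramolecular step in which the carbonyl oxygen O1 would reach over to H3 on C3. The forecaster assumed an asynchronous step with C9-O5 stretching well ahead of the proton transfer. That stretching should leave C9 with substantial cationic character and the acetate part with negative charge. The forecaster argued that the substituted surroundings of C9 should stabilise that positive charge somewhat. It reasoned that the rigid bridged ring should restrict the syn alignment of C3-H3 with C9-O5 and cost some energy. The forecaster judged that a simple secondary acetate would give the reference barrier, and that the substitution here should lower it slightly. For the transition state it reasoned that C9-O5 should be heavily stretched. The forecaster expected the strong basicity of the developing carboxylate to pull H3 close to O1.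

The drawing itself gives the bookkeeping. In the reactant, O5 joins C9 to C7, O1 is the carbonyl oxygen on C7, and C3 carries a methyl group and H3. C3 and C9 are neighbours in a ring. Elsewhere the molecule bears a vinyl group, a ketone, an amide side chain and a second ester group, and none of their bonds changes in the drawing. O1-H3 forms, while C9-O5 and C3-H3 break. In the products, C3-C9 becomes a double bond, C7-O1 turns into a single bond and O5-C7 rises to a double bond.

The drawing shows a loss of acetic acid from an acetate.

OrbMol v2 (a neural network potential) yielded the structures and energies. The potential stands in for ωB97M-V/def2-TZVPD. The electronic energies were corrected by a small network taught on related steps at the potential's target DFT level.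

Barriers start from the starting minimum, as gas-phase free energy (low modes after Grimme, 1 atm and 298 K).

How high does the barrier lie? The calculation arrives at an activation barrier of 36.1 kcal/mol. The barrier rests on a single initial conformer.

The blind guess of 41.0 kcal/mol for the barrier proved 4.9 kcal/mol too high.

For the step as a whole, the two sides are separated by a reaction energy that comes to -9.5 kcal/mol between the two end minima, with the products together as one complex.

Where does H3 stand? The reactant has a C3-H3 separation of 1.09 Å in the path's first minimum. The transition state shows C3-H3 of length 1.26 Å in the transition structure and O1-H3 measuring 1.41 Å at the saddle.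

The forecast of 1.25 Å for O1-H3 came out 0.16 Å too short.

In the acetic acid product, the optimised structure shows O1-H3 of length 0.98 Å in the path's last minimum.

Wiberg bond orders stem from GFN2-xTB.

Around H3, the transition state has C3-H3 with a bond order of 0.50 at the transition state and O1-H3 with a bond order of 0.28. Within the acetate group, the two carbon-oxygen bonds appear as C7-O1 with a bond order of 1.41 and O5-C7 with a bond order of 1.49. Between the two ring carbons stands C3-C9 with a bond order of 1.34.

What of the bond to the departing oxygen? The reactant has C9-O5 at 1.46 Å at the reactant end of the path. The transition state shows C9-O5 with a bond order of 0.27 at the saddle point and C9-O5 measuring 2.11 Å at the saddle point.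

The forecast of 2.20 Å for C9-O5 ended up 0.09 Å too long. The correction enters the electronic energy only, and the thermal terms are the potential's own.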